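The nitrile oxide `N#C[C:9]#[N+:3][O-:5]` carries a cyano group on its carbon C9, and beyond C9 stand N3 and the terminal oxygen O5. The alkene `O=C[C:8](Br)=[CH2:1]` has a double bond C1-C8 with two unlike ends: C8 bears a bromine atom and a formyl group, and C1 is a methylene end with no substituent. The chain of C9, N3 and O5 has a carbon at one end and an oxygen at the other, so it can add to C1-C8 in two ways. Each way closes a ring of five atoms. On the substituted carbon at oxygen path, C9-C1 and O5-C8 form, as in `N#C[C:9]#[N+:3][O-:5].O=C[C:8](Br)=[CH2:1]>>N#C[C:9]1=[N:3][O:5][C@:8](Br)(C=O)[CH2:1]1`. This gives `N#C[C:9]1=[N:3][O:5][C@:8](Br)(C=O)[CH2:1]1`, where C8 keeps its bromine and formyl group and is bonded to O5. On the substituted carbon at carbon path, C9-C8 and O5-C1 form, as in `N#C[C:9]#[N+:3][O-:5].O=C[C:8](Br)=[CH2:1]>>N#C[C:9]1=[N:3][O:5][CH2:1][C@@:8]1(Br)C=O`. This gives `N#C[C:9]1=[N:3][O:5][CH2:1][C@@:8]1(Br)C=O`, where C8 carries the same two groups and is bonded to C9, and C1 is bonded to O5. In each path C1-C8 drops to a single bond and C9-N3 drops to a double bond.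

The forecaster reasoned that the cyano-bearing C9 would prefer the open methylene end C1. It reasoned that O5 would tolerate the doubly substituted C8. The forecaster thought that the cyano group would make the dipole electron-poor and that this dipole would accept density from the alkene. It expected the donor lobe of the alkene to be largest at C1 and the acceptor lobe of the dipole to be largest at C9. The forecaster argued that the pairing of C9 with C1 would be the matched one. The forecaster reasoned that pairing C9 with C8 would force the cyano-bearing carbon into contact with the bromine and the formyl group. It argued that an oxygen-to-methylene bond would offer little in return. The forecaster expected that the substituted carbon at oxygen path would have the lower barrier. The forecaster guessed a size for the gap between the two barriers as well.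

Energies are given in electronic energy at ωB97M-V/def2-TZVP//B3LYP-D3(BJ)/def2-SVP in the gas phase, unless something else is named, and a barrier is counted from the separated molecules. On the two barriers, the blind forecast that the substituted carbon at oxygen path would have the lower barrier holds: the barrier in electronic energy above the separated molecules at ωB97M-V/def2-TZVP//B3LYP-D3(BJ)/def2-SVP in the gas phase on the substituted carbon at carbon path, 15.2 kcal/mol, is higher than that on the substituted carbon at oxygen path, 12.0 kcal/mol. The blind forecast of 2.5 kcal/mol for the gap by which the substituted carbon at oxygen path would lie below the other, both barriers taken in electronic energy above the separated molecules at ωB97M-V/def2-TZVP//B3LYP-D3(BJ)/def2-SVP in the gas phase, came out 0.7 kcal/mol too small, which counts as a hit.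

Attention now turns to the two transition states, where C9-C1 and O5-C8 form on one path and C9-C8 and O5-C1 on the other. Both have the reacting atoms in a ring of five atoms, and in both the formyl group is s-cis to the reacting C1-C8 double bond. One optimised structure shows 2.14 Å for C9-C1 and 2.53 Å for O5-C8 at the transition state of the substituted carbon at oxygen path. The other shows 2.25 Å for C9-C8 and 2.16 Å for O5-C1 at the transition state of the substituted carbon at carbon path. Between these two saddle points, the substituted carbon at oxygen path is favoured over the substituted carbon at carbon path, of the paths computed, and the barrier in electronic energy above the separated molecules at ωB97M-V/def2-TZVP//B3LYP-D3(BJ)/def2-SVP in the gas phase of the substituted carbon at carbon path lies 3.2 kcal/mol above that of the substituted carbon at oxygen path.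

What sets the two structures apart? The next question is how far each forming bond has come. For that measure, the bond orders are of Wiberg's kind, in the IAO basis, at B3LYP-D3(BJ)/def2-SVP. At the transition state of the substituted carbon at oxygen path, C9-C1 is further along than O5-C8. On the other path, O5-C1 and C9-C8 are about equally far along at the transition state of the substituted carbon at carbon path. The two paths can also be set side by side by the progress of their forming bonds: the mean share of their change in bond order that the two forming bonds have made at the transition state of the substituted carbon at carbon path, 29%, is larger than that at the transition state of the substituted carbon at oxygen path, 23%. The transition state is early in both paths. How evenly do the two forming bonds advance within each structure? Here the synchronicity at the transition state of the substituted carbon at carbon path, 0.93, is larger than that at the transition state of the substituted carbon at oxygen path, 0.63.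

Beyond the saddle points lie the two drawn products, each with its ring closed and C1-C8 as a single bond. For these two products, the reaction energy in electronic energy between the separate, relaxed molecules of the two sides at ωB97M-V/def2-TZVP//B3LYP-D3(BJ)/def2-SVP in the gas phase on the substituted carbon at oxygen path, -50.4 kcal/mol, is lower than that on the substituted carbon at carbon path, -46.4 kcal/mol. The same pair of transition states can be compared once more: the barrier in electronic energy above the separated molecules at B3LYP-D3(BJ)/def2-SVP in the gas phase on the substituted carbon at carbon path, 11.9 kcal/mol, is higher than that on the substituted carbon at oxygen path, 7.6 kcal/mol.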